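`C1C[N+:2]([O-:9])=[CH:4]C1.CC/[CH:5]=[N:1]/C`

Study notes on one step. Ring to keep in view: C4, N2, O9, C5, N1. These reacting atoms form a ring of five atoms, and they are the atoms to track from start to finish.

Reaction as drawn: `C1C[N+:2]([O-:9])=[CH:4]C1.CC/[CH:5]=[N:1]/C>>CC[C@H:5]1[O:9][N:2]2CCC[C@H:4]2[N:1]1C`

The step drawn here, read from left to right, is a 1,3-dipolar cycloaddition of a nitrone to an imine.

Reading the left side: in `[O-:9][N+:2]1=[CH:4]CCC1` the nitrogen N2 carries a formal plus charge, and O9, bonded to it, carries a formal minus charge. N2 is double-bonded to C4, and these two atoms belong to a five-membered ring closed by three methylene groups. In `CC/[CH:5]=[N:1]/C` C5 is double-bonded to N1; C5 bears the ethyl group and N1 bears a methyl group.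

Reading the right side: C4-N1 forms and O9-C5 forms, so two new bonds join the partners. C4-N2 drops to a single bond, and N1-C5 drops to a single bond as well. O9-N2 is drawn single on both sides. The formal charges are gone in `CC[C@H:5]1[O:9][N:2]2CCC[C@H:4]2[N:1]1C`, which has a new five-membered ring of C5, O9, N2, C4 and N1, sharing C4-N2 with the old ring. C4 and C5 are stereocentres there, each carrying one hydrogen. The shape on this path is endo: the ethyl group on C5 points to the side of N2.

Things to settle as they come up: the place of the top of the path, and the way the two new bonds share out their change.

Conventions for what comes next. The bond orders are of Wiberg's kind, in the IAO basis. The setting, unless another is named: electronic energy, B3LYP-D3(BJ)/def2-SVP, the gas phase, with a barrier measured from the complex of the two partners.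

Now the path, with eyes on the pairs C4 and N1, O9 and C5. At 51% of the stretch of the path in which the bonds change, the electronic energy at B3LYP-D3(BJ)/def2-SVP in the gas phase is 18.5 kcal/mol above the complex of the two partners, with C4-N1 at 2.13 Å (bond order 0.30), O9-C5 at 2.04 Å (0.33).

Where does the transition state lie? The transition state is reached at 60% of the stretch of the path in which the bonds change.

How far have C4-N1 and O9-C5 come there? Early or late is judged here by the bond orders: on average the two forming bonds have come 46% of their way at the transition state (early under 40%, late over 60%), which makes it central; the place on the way, in per cent of the stretch, is a second measure.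

The climb to this saddle point comes out as a 19.5 kcal/mol barrier at B3LYP-D3(BJ)/def2-SVP in the gas phase, in electronic energy, above the complex of the two partners. Beside it stands a 20.2 kcal/mol barrier at ωB97M-V/def2-TZVP//B3LYP-D3(BJ)/def2-SVP in the gas phase, in electronic energy, above the complex of the two partners.

Do O9-C5 and C4-N1 change together or one after the other? Along the path O9-C5 and C4-N1 change together. Along the path the bonds change in one stage.

And at the saddle point, which of the two has come further? At the transition state, O9-C5 and C4-N1 are about equally far along.

Where does each bond reach the middle of its change? C4-N1 reaches half of its change at 64% of the stretch of the path in which the bonds change, and O9-C5 reaches half of its change at 62% of that stretch.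

Once more C4, N1, O9 and C5, now beyond the saddle point. At 77% of the stretch of the path in which the bonds change, the electronic energy at B3LYP-D3(BJ)/def2-SVP in the gas phase is 13.7 kcal/mol above the complex of the two partners, with C4-N1 at 1.81 Å (bond order 0.69), O9-C5 at 1.76 Å (0.67).

From the point at 77% of that stretch the energy has 25.9 kcal/mol yet to fall to the minimum at the product end of the path. The whole step has a -12.2 kcal/mol reaction energy at B3LYP-D3(BJ)/def2-SVP in the gas phase, in electronic energy, between the minima at the two ends of the path.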